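How high is the barrier when an aryl ring turns past its neighbouring ring about the bond that joins them? The answer begins at the drawings: `[c:9]1(-[c:6]2[cH:4]cc(c[c:1]2[Cl:3])Cl)[c:2]([NH2:7])nc2c([cH:5]1)ccc(N(C)C)c2`, compound P, a quinoline with a dichlorophenyl ring on C9, and `Cc1c([cH:12][c:11](-[c:15]2[cH:19]cc(c[c:17]2[Cl:14])Cl)[n:18]1-[c:13]1ccc(F)cc1)CN1CCN(CC1)C`, compound Q, a pyrrole with a dichlorophenyl ring on C11. OrbMol v2 (a neural network potential) provided the geometries and energies. Every bond survives the motion, and start and end are drawn alike. In each the step is a biaryl-type turn through the plane. The dichlorophenyl ring is common to the drawings, while its partner is the pyridine ring of a quinoline in compound P and a pyrrole in compound Q. Next to the axis of compound P, C2 bears an amino group, C5 bears a hydrogen, C1 bears a chlorine and C4 bears a hydrogen. Around C15-C11 of compound Q, C17 bears a chlorine, C19 bears a hydrogen, N18 bears an aryl ring and C12 bears a hydrogen. The aryl ring on that nitrogen carries a fluorine, and the pyrrole also carries a methyl group and a methylene link to a methylpiperazine ring. The quinoline of compound P carries a dimethylamino group on its benzene ring. These molecules differ in more than the groups next to the axis. Compound P is taken first, and at the top of the barrier C1 of compound P faces C5 and C4 faces C2. The twist about C6-C9 of compound P moves from about 65° through 7° at the top of the barrier to about 75°. The torsion C1-C6-C9-C2 of compound P is 171° at the top of the barrier. Where C1 of compound P passes C5, the nearest approach is Cl3···H5 at 2.27 Å. Where C4 of compound P passes C2, H4···H7 closes to 1.84 Å at the top of the barrier. In the starting form C6-C9 of compound P is 1.48 Å, at the top of the barrier 1.50 Å, in the final form 1.49 Å. At the top of the barrier the angle C4-C6-C9 of compound P comes to 121°; it is 120° in the starting form and 120° in the final form. Gas-phase electronic energy is meant, counted from the starting minimum. This passage takes a climb of 16.4 kcal/mol to the saddle point for compound P. Each barrier comes from one starting conformer only. The end of compound P lies at 0.1 kcal/mol against the start, which counts as level. The potential approximates ωB97M-V/def2-TZVPD. The pyrrole path follows the same order of reading, and going through the plane brings C17 of compound Q past C12 and C19 past N18. At the top of the barrier the twist of one ring against the other of compound Q comes to 0°; it is about 60° in the starting form and about 60° in the final form. At the top of the barrier, where C17 of compound Q meets C12, Cl14···H12 is down to 2.38 Å. A turn about N18-C13 of compound Q comes with the motion. This path takes a climb of 7.8 kcal/mol to the saddle point for compound Q. Each molecule has one located saddle point here, and others may exist. The end of compound Q lies at 0.2 kcal/mol against the start, which counts as level. Compound Q passes over a barrier 8.6 kcal/mol lower than that of compound P.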